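In the reactant `C[CH:1](C)/[N:8]=[C:5](/N)[OH:9]`, C1 carries two methyl groups, the hydrogen H1 and the nitrogen N8. N8 is drawn with a double bond to C5, and C5 in turn bears an amino group and the hydroxyl oxygen O9, whose hydrogen is H9. The products are `C[C:1](C)=[N:8][C:5](N)=[O:9]` and `[H][H]`. Two bonds break, C1-H1 and O9-H9, and one bond forms, H9-H1. Along the skeleton, C1-N8 rises to a double bond, C5-N8 drops to a single bond, and C5-O9 rises to a double bond. The reacting atoms C1, H1, H9, O9, C5 and N8 make up a ring of six atoms at the transition state.

From the structures alone, the forecaster pictured a cyclic loss of dihydrogen with a hydride-like hydrogen from carbon and a proton-like hydrogen from oxygen. The forecaster reasoned that the methyl groups on C1 and the amino group on C5 would help somewhat. It thought that breaking two bonds to hydrogen in the same motion would be costly, so the barrier was expected to be that of a demanding elimination. The forecaster judged C1-H1 to be the weaker bond and the place where the electron flow would start, so it expected C1-H1 to change before H9-H1. The forecaster argued that such a costly step should have a transition state like the products, that is, a late one. The forecaster assumed that the cyclic electron flow would keep all changes in one motion, so the path should run in one stage.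

Two conventions are needed for what follows. On the energies, barriers are counted from the minimum at the reactant end of the path; unless something else is named they are given in electronic energy, in the gas phase, at B3LYP-D3(BJ)/def2-SVP. On the bonds, by bond order is meant the Wiberg bond order in the IAO basis.

The place to look at on the way from the reactant end is the pair of hydrogens H1 and H9 between C1 and O9, close to the top of the profile: at 48% of the stretch of the path in which the bonds change the electronic energy at B3LYP-D3(BJ)/def2-SVP in the gas phase is 38.7 kcal/mol above the minimum at the reactant end of the path, with H9-H1 at 0.91 Å (bond order 0.58), C1-H1 at 1.71 Å (0.24), O9-H9 at 1.41 Å (0.29). As to the saddle point itself, the transition state lies at 45% of the stretch of the path in which the bonds change. Regarding its character, the blind forecast that the transition state would be late holds: judged by how far the bond changes have come, the transition state is late.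

How high is the top? For the path's own level the calculation gives a barrier in electronic energy above the minimum at the reactant end of the path at B3LYP-D3(BJ)/def2-SVP in the gas phase that comes to 38.8 kcal/mol. A single-point energy on the same geometries yields a barrier in electronic energy above the minimum at the reactant end of the path at ωB97M-V/def2-TZVP//B3LYP-D3(BJ)/def2-SVP in the gas phase that comes to 45.6 kcal/mol. Set against the computed height, the blind forecast of 68.0 kcal/mol for the barrier in electronic energy above the minimum at the reactant end of the path at B3LYP-D3(BJ)/def2-SVP in the gas phase came out 29.2 kcal/mol too high.

The next question is the sequence of the three bonds to hydrogen. In the calculation, C1-H1 reaches half of its change at 33% of the stretch of the path in which the bonds change, and O9-H9 reaches half of its change at 36% of that stretch. For the new bond, H9-H1 reaches half of its change at 42% of that stretch. Turning to the sequence: the blind forecast that C1-H1 would change before H9-H1 along the path has the numbers leaning its way: they put C1-H1 ahead, though not by enough on every measure for a firm call.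

There remains the form of the profile. The forecast that the path would run in one stage holds: the path has a single stage.

What is left to inspect is the product end, where the dihydrogen molecule stands apart from C1 and O9: at 98% of the stretch of the path in which the bonds change the electronic energy at B3LYP-D3(BJ)/def2-SVP in the gas phase is 25.0 kcal/mol above the minimum at the reactant end of the path, with H9-H1 at 0.76 Å (bond order 0.91), C1-H1 at 2.26 Å (0.02), O9-H9 at 1.85 Å (0.06).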